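`O=[c:5]1[o:3][n:6][c:1](-[c:4]2ccc(-c3ccccc3F)o2)[o:8]1`

We have a five-membered ring on the board, made of C5, O3, N6, C1 and O8. C5 is the ring's carbonyl carbon, and it is flanked by O3 and O8. O3 is bonded to N6, N6 to C1, and C1 to O8, which closes the ring. C1 carries the one substituent, joined through C4 of a furan ring, and that furan in turn bears a fluorophenyl group.

Here is the step as we draw it: `O=[c:5]1[o:3][n:6][c:1](-[c:4]2ccc(-c3ccccc3F)o2)[o:8]1>>O=[C:5]=[O:3].Fc1ccccc1-c1cc[c:4]([N:6]=[C:1]=[O:8])o1`.

As drawn, from left to right, this step is a loss of carbon dioxide from a dioxazolone to an isocyanate (the Lossen type).

Four bonds on our list change. C4-N6 forms, while C4-C1, N6-O3 and C5-O8 break. C5 leaves as carbon dioxide with O3 and its carbonyl oxygen. O8 stays on C1, and C4 moves from C1 to N6.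

What should we anticipate from these structures alone? The forecaster reasoned that N6-O3 would be the weakest link and would stretch first. It reasoned that the nitrogen would turn electron-poor and draw C4 across. It expected C4-N6 to lag behind N6-O3 along the path. The forecaster thought the electron-rich furan carbon would migrate readily and hold the barrier down. It expected a central transition state. The forecaster pictured a path in two stages, with the migration and the departure of carbon dioxide completing in a later phase.

Now we fix our terms for the calculation. Here the level is B3LYP-D3(BJ)/def2-SVP in the gas phase, energies are told in electronic energy and a barrier is measured from the minimum at the reactant end of the path, save where something else is named. By bond order is meant the Wiberg bond order in the IAO basis, by charge the IAO charge.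

Let us keep our eyes on N6-O3 and C5-O8 as we walk along the path. The point at 25% of the stretch of the path in which the bonds change has an electronic energy at B3LYP-D3(BJ)/def2-SVP in the gas phase of 37.5 kcal/mol above the minimum at the reactant end of the path, with 2.15 Å for C4-N6 (bond order 0.14), 1.48 Å for C4-C1 (0.93), 1.85 Å for N6-O3 (0.49), 1.88 Å for C5-O8 (0.40).

Where does the transition state lie? The transition state is reached at 31% of the stretch of the path in which the bonds change. The blind forecast that the transition state would be central holds: at the transition state the four forming and breaking bonds stand, on average, at 43% of their change in bond order; under 40% counts as early and over 60% as late, so it is central; the per cent of the stretch measures something else, the place on the way.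

How high is this transition state? The calculation gives a 42.9 kcal/mol barrier at ωB97M-V/def2-TZVP//B3LYP-D3(BJ)/def2-SVP in the gas phase, in electronic energy, above the minimum at the reactant end of the path. Beside it stands a 39.1 kcal/mol barrier at B3LYP-D3(BJ)/def2-SVP in the gas phase, in electronic energy, above the minimum at the reactant end of the path. The blind forecast of 27.0 kcal/mol for the barrier in electronic energy above the minimum at the reactant end of the path at B3LYP-D3(BJ)/def2-SVP in the gas phase proved 12.1 kcal/mol too low.

Do the bonds change together or one after the other? Along the path C5-O8 and N6-O3 change together. As for N6-O3 and C4-N6, the blind forecast that N6-O3 would change before C4-N6 along the path holds: along the path C4-N6 lags behind N6-O3. Turning to the profile as a whole, the forecast that the path would run in two stages does not hold: the path has a single stage.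

The next pair to watch is C4 and N6. The point at 51% of the stretch of the path in which the bonds change has an electronic energy at B3LYP-D3(BJ)/def2-SVP in the gas phase of 27.2 kcal/mol above the minimum at the reactant end of the path, with 1.80 Å for C4-N6 (bond order 0.53), 1.52 Å for C4-C1 (0.75), 2.28 Å for N6-O3 (0.05), 2.22 Å for C5-O8 (0.09).

The point at 51% of that stretch is not the path's end: its energy stands 74.9 kcal/mol above the minimum at the product end of the path. For the step overall we have a reaction energy of -47.7 kcal/mol at B3LYP-D3(BJ)/def2-SVP in the gas phase, in electronic energy, between the minima at the two ends of the path.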